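In `COC(=O)[C:3]1=[CH:9][CH:5]=[CH:4][CH2:2][S:7]1>>COC(=O)[C:3](/[CH:9]=[CH:5]\[CH:4]=[CH2:2])=[S:7]`, S7-C2 is the bond that breaks, and S7-C3, C2-C4 and C5-C9 are the bonds that each rise to a double bond. The step drawn here, read from left to right, is a six-electron ring opening of a 2H-thiopyran, in which the bond from sulfur to the saturated ring carbon breaks, to an open-chain thiocarbonyl compound with a cis middle double bond. The reactant is a six-membered ring made of S7 and the five carbons C3, C9, C5, C4 and C2. Its two ring double bonds, C9-C3 and C4-C5, each drop to a single bond in the product. S7 is a ring sulfur bonded to C2 and C3, and it carries no further substituent. C3 bears a methyl ester group, attached through the ester carbonyl carbon, and C3 is the only ring carbon with a substituent other than hydrogen. C2 is a methylene group joined to S7 and C4, and C4, C5 and C9 each bear one hydrogen. The product is an open chain with S7 at one end and C2 at the other. There S7 is a terminal sulfur bonded to C3 alone, and C2 is a methylene end on C4. Both levels are run on one set of geometries, from B3LYP-D3(BJ)/def2-SVP; a reaction energy is the difference between the reactant and the product, each at its lowest located minimum; the comparison is of electronic energies in the gas phase. This step's reaction energy reads 17.5 kcal/mol at B3LYP/def2-SVP and 19.2 kcal/mol at B3LYP-D3(BJ)/def2-SVP; that is a shift of +1.7 kcal/mol. For this class (290 counted steps), the median shift is +2.7 kcal/mol, with eight of ten between +1.4 kcal/mol and +4.0 kcal/mol; among those counted, this step lies inside that span. As to a further step of the class, the reaction energy at B3LYP-D3(BJ)/def2-SVP is estimated as the one at B3LYP/def2-SVP plus 2.7 kcal/mol, with a margin of 1.3 kcal/mol (how far the span above reaches from its median); that margin is on the change of level alone. Applied to this step, the rule turns 17.5 kcal/mol into 20.2 kcal/mol (plus 2.7 kcal/mol); the value computed at B3LYP-D3(BJ)/def2-SVP is 19.2 kcal/mol, a gap of 1.0 kcal/mol, inside the margin.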